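`C[C:3](C)=[O+:2][O-:8].COC(C[OH:9])OC>>COC(C[O:9][C:3](C)(C)[O:2][OH:8])OC`

`C[C:3](C)=[O+:2][O-:8].Fc1c(F)c(F)c(C[OH:9])c(F)c1F>>C[C:3](C)([O:2][OH:8])[O:9]Cc1c(F)c(F)c(F)c(F)c1F`

The pair shown is made of two reactions of a single class: from left to right as drawn, an addition of the O-H bond of a single water or alcohol molecule across a carbonyl oxide, computed in the gas phase each time.

Same in both reactions: the left-hand side has the carbonyl oxide `C[C:3](C)=[O+:2][O-:8]`, with C3 double-bonded to the positively charged O2, and the negatively charged O8 on O2. Beside it stands one alcohol molecule, its hydroxyl oxygen O9 bonded to H9 and to a methylene carbon. The right-hand side is one neutral molecule in each case, `COC(COC(C)(C)OO)OC` for the dimethoxymethyl member and `CC(C)(OO)OCc1c(F)c(F)c(F)c(F)c1F` for the pentafluorophenyl member.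

Bond changes, once for both: C3-O9 forms and O8-H9 forms, so the right-hand side has two bonds that the left-hand side lacks. O9-H9 breaks. C3-O2 drops to a single bond, and O2 and O8 carry no formal charge on the right-hand side.

The one changed group is the substituent on that methylene carbon. In the dimethoxymethyl member, the alcohol `COC(C[OH:9])OC`, it is a carbon with two methoxy groups and one hydrogen. In the pentafluorophenyl member, the alcohol `[OH:9]Cc1c(F)c(F)c(F)c(F)c1F`, it is a benzene ring with five fluorine atoms. On both sides, the group sits further off: the methylene carbon is next to O9, and the group's attaching carbon is two bonds from O9.

The structures of reactants and products were optimised once, at B3LYP-D3(BJ)/def2-SVP, and their harmonic frequencies come from that level too; one definition serves both members: right-hand side less left-hand side, taken between the separate, relaxed molecules of the two sides; only the kind of energy changes; level and medium stay B3LYP-D3(BJ)/def2-SVP and the gas phase; a difference of 1.0 kcal/mol or less is too close to call; above that, the lower reaction energy is the more negative or less positive one; in the free energies the temperature is 298.15 K and each molecule is an ideal gas at 1 atm; where two molecules become one, the free motion of two is traded for vibration in one, and the entropy so lost puts the reaction energy in free energy above the electronic one.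

The dimethoxymethyl member has a reaction energy of -46.1 kcal/mol in electronic energy, the pentafluorophenyl member one of -45.0 kcal/mol: the dimethoxymethyl member is lower in reaction energy by 1.1 kcal/mol.

In free energy the dimethoxymethyl member shows a reaction energy of -29.9 kcal/mol, the pentafluorophenyl member one of -28.0 kcal/mol, so that the dimethoxymethyl member lies 1.9 kcal/mol lower.

Subtracting the dimethoxymethyl member's reaction energy from the pentafluorophenyl member's gives the energy of a formal exchange: the pentafluorophenyl member's reaction forwards, the dimethoxymethyl member's backwards.

The dimethoxymethyl member's reaction energy shifts by +16.2 kcal/mol between electronic energy and free energy; the pentafluorophenyl member's shifts by +17.0 kcal/mol; the difference reads +1.1 kcal/mol in electronic energy and +1.9 kcal/mol in free energy and so changes by 0.8 kcal/mol.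

For 132 pairs from 95 reactions of the class, by size, reaction energies shift by 15.4 kcal/mol in the median and differences change by 0.7 kcal/mol; eight in ten differences change by no more than 1.6 kcal/mol; ranking is possible in electronic energy for 87 pairs: in free energy the ranking comes out the same in 79, opposite in 1, too close to call in 7; this pair was itself counted.

For one more pair from the class, no correction is applied: the difference in electronic energy is taken over in free energy, and eight times out of ten that misses by 1.6 kcal/mol or less; in 79 of the 87 ranked pairs the lower member stays the same; for a single reaction energy the median shift is 15.4 kcal/mol, two times the difference's 0.7 kcal/mol or more; the 1.6 kcal/mol reflects how the differences scatter, not how accurate the harmonic treatment is.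

In this pair the difference changes by 0.8 kcal/mol, within the rule's 1.6 kcal/mol; the ranking is the same both times: the dimethoxymethyl member lies lower in electronic energy and in free energy.

How often such an estimate holds was counted on some computed cases of the class; for further cases it may hold less often.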